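Trust nothing but the drawing to begin with: `O=C[C@H]1[C@H](c2ccco2)[C@H:2]2[C:5](=O)[O:9][C@@H:3]1[CH:1]=[CH:7]2>>O=[C:5]=[O:9].O=C[C@H]1[C@H](c2ccco2)[CH:2]=[CH:7][CH:1]=[CH:3]1`. On the left, C5 is the carbonyl carbon of a bridging ester group, bonded to C2 and to the ring oxygen O9, and O9 is bonded to C3. C3 carries C1, C2 carries C7, and C1-C7 is the double bond between them. The ring carbon next to C2 bears the furyl group. The ring carbon next to C3 bears the aldehyde group. Two bonds break, C2-C5 and C3-O9, and C5 and O9 depart as carbon dioxide. The six-membered carbon ring stays on the right of the arrow, now with two ring double bonds. The step drawn here, read from left to right, is a retro-Diels-Alder loss of carbon dioxide from the bicyclic adduct of a 2-pyrone and an alkene.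

The forecaster reasoned that the barrier would come mostly from stretching two sigma bonds before the new pi bonds were well developed. The forecaster judged C3-O9 the weaker and more polarised of the two bonds. The forecaster reasoned that stretching this bond would put partial positive charge on C3 and that the neighbouring double bond would stabilise it. The departing carboxyl fragment could carry partial negative charge over its two oxygens. C2-C5 would have no such polar help, and a carbanion at C2 would be poorly stabilised. So the forecaster expected C3-O9 to break earlier along the path and C2-C5 to lag in the same stage. The forecaster reasoned that a small energy change should place the transition state near the middle of the path. The forecaster pictured one concerted stage through a single transition state.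

Now the calculation, and its terms need stating. What follows is electronic energy at B3LYP-D3(BJ)/def2-SVP in the gas phase, with each barrier counted from the minimum at the reactant end of the path, wherever nothing else is named. Likewise, by bond order is meant the Wiberg bond order in the IAO basis, by charge the IAO charge.

What is left of C2-C5 and C3-O9 at the middle of the stretch? 50% of the way along the stretch of the path in which the bonds change, the electronic energy at B3LYP-D3(BJ)/def2-SVP in the gas phase lies 31.8 kcal/mol above the minimum at the reactant end of the path; C2-C5 measures 1.75 Å (bond order 0.64), C3-O9 measures 2.19 Å (0.28). Where, exactly, is the transition state? The transition state comes at 52% of the stretch of the path in which the bonds change. The blind forecast that the transition state would be central holds: the two breaking bonds have made 53% of their change in bond order at the transition state, on average: by that measure (under 40% early, over 60% late) it is central; where it lies on the way, in per cent of the stretch, is another measure.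

How high is it? The calculation returns a barrier of 38.9 kcal/mol at ωB97M-V/def2-TZVP//B3LYP-D3(BJ)/def2-SVP in the gas phase, in electronic energy, above the minimum at the reactant end of the path. Alongside it stands a barrier of 31.7 kcal/mol at B3LYP-D3(BJ)/def2-SVP in the gas phase, in electronic energy, above the minimum at the reactant end of the path. The blind forecast of 32.0 kcal/mol for the barrier in electronic energy above the minimum at the reactant end of the path at B3LYP-D3(BJ)/def2-SVP in the gas phase lies 0.3 kcal/mol over the calculated value and counts as a hit.

Do the two bonds change together or one after the other? The blind forecast that C3-O9 would change before C2-C5 along the path holds: along the path C3-O9 changes before C2-C5. How far apart are they? C3-O9 has made half of its change by 38% of the stretch of the path in which the bonds change, and C2-C5 has made half of its change by 61% of that stretch. As for the shape of the path, the blind forecast that the path would run in one stage holds: the path has a single stage.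

What remains of C2-C5 and C3-O9 at the close of the stretch? 100% of the way along the stretch of the path in which the bonds change, the electronic energy at B3LYP-D3(BJ)/def2-SVP in the gas phase lies 10.2 kcal/mol above the minimum at the reactant end of the path; C2-C5 measures 2.37 Å (bond order 0.08), C3-O9 measures 2.52 Å (0.02). From the point at 100% of that stretch the energy has 19.7 kcal/mol yet to fall to the minimum at the product end of the path. The step as a whole shows a -9.5 kcal/mol reaction energy at B3LYP-D3(BJ)/def2-SVP in the gas phase, in electronic energy, between the minima at the two ends of the path.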